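Notes to self on the cycloaddition `CS[c:8]1o[cH:9][cH:6][cH:2]1.C[C:1](C=O)=[CH2:4]>>CS[C@:8]12O[C@H:9]([CH:6]=[CH:2]1)[CH2:4][C@@:1]2(C)C=O`. Start with what sits where. In the furan `CS[c:8]1o[cH:9][cH:6][cH:2]1` the ring carbon C8 carries the methylthio group and is bonded to the ring oxygen; C9, on the other side of that oxygen, carries only hydrogen. C2 and C6 are the two remaining ring carbons. In the alkene partner `C[C:1](C=O)=[CH2:4]` C1 bears a methyl group and the aldehyde group, and C4 is a plain methylene end.

Reading the product `CS[C@:8]12O[C@H:9]([CH:6]=[CH:2]1)[CH2:4][C@@:1]2(C)C=O`: C8-C1 forms and C9-C4 forms, two new bonds in the same step. C8-C2 drops to a single bond, C6-C9 drops to a single bond, C1-C4 drops to a single bond, and C2-C6 rises to a double bond. The ring oxygen ends up as a bridge between C8 and C9. The substituted ends are joined to each other, as are the unsubstituted ends. At the saddle point the reacting atoms form a ring of six atoms; it is the exo one, with the enal s-cis.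

The saddle point and the minima on both sides were optimised at B3LYP-D3(BJ)/def2-SVP. Every other level below is a single point on those structures.

Questions to keep in mind. How high is the barrier? How much does that number depend on the level named next to it? And what does the reaction energy look like at each of these levels?

Convention before any energy: what follows is electronic energy at B3LYP-D3(BJ)/def2-SVP in the gas phase wherever nothing else is named, with each barrier counted from the separated molecules.

Shifts come ahead of the absolute values, taking the levels by name. With the plain variant and the Pople basis, set against B3LYP-D3(BJ)/def2-SVP, B3LYP/6-31G(d)//B3LYP-D3(BJ)/def2-SVP raises the barrier, counted from the separated molecules, by 10.8 kcal/mol, both in electronic energy in the gas phase. For the next level, set against B3LYP-D3(BJ)/def2-SVP, PBE0-D3(BJ)/def2-TZVP//B3LYP-D3(BJ)/def2-SVP raises the barrier, counted from the separated molecules, by 1.5 kcal/mol, both in electronic energy in the gas phase. For the range-separated one, set against B3LYP-D3(BJ)/def2-SVP, ωB97X-D/def2-TZVP//B3LYP-D3(BJ)/def2-SVP raises the barrier, counted from the separated molecules, by 8.7 kcal/mol, both in electronic energy in the gas phase.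

Now the barriers themselves: with the saddle point and the minima on both sides kept as optimised at B3LYP-D3(BJ)/def2-SVP, the barrier in electronic energy above the separated molecules in the gas phase comes to 11.8 kcal/mol at B3LYP-D3(BJ)/def2-SVP, 22.6 kcal/mol at B3LYP/6-31G(d), 13.3 kcal/mol at PBE0-D3(BJ)/def2-TZVP and 20.6 kcal/mol at ωB97X-D/def2-TZVP.

Reaction energies, same order of levels. The geometry's own level has a reaction energy in electronic energy between the separate, relaxed molecules of the two sides at B3LYP-D3(BJ)/def2-SVP in the gas phase that comes to -7.3 kcal/mol. Next stands a reaction energy in electronic energy between the separate, relaxed molecules of the two sides at B3LYP/6-31G(d)//B3LYP-D3(BJ)/def2-SVP in the gas phase that comes to 3.1 kcal/mol. Then comes a reaction energy in electronic energy between the separate, relaxed molecules of the two sides at PBE0-D3(BJ)/def2-TZVP//B3LYP-D3(BJ)/def2-SVP in the gas phase that comes to -10.9 kcal/mol. The remaining entry is a reaction energy in electronic energy between the separate, relaxed molecules of the two sides at ωB97X-D/def2-TZVP//B3LYP-D3(BJ)/def2-SVP in the gas phase that comes to -7.0 kcal/mol.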